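Which bonds does the step `O=[S@@:2]1[O:9][CH2:5][CH:1]=[CH:6][C@@H:4]1c1ccoc1>>O=[S:2]=[O:9].c1cc(/[CH:4]=[CH:6]\[CH:1]=[CH2:5])co1` break and make, and what stands at its reacting atoms?

The bonds to break are C4-S2 and C5-O9, and the bonds to make are double bonds between atoms already joined. As drawn, from left to right, this step is a retro-hetero-Diels-Alder loss of sulfur dioxide from a sultine to a diene.

The reactant is a six-membered ring of one sulfur, one oxygen and four carbons. S2 is bonded to O9, to C4 and to an oxygen outside the ring. O9 is bonded to the methylene carbon C5, C5 to C1, C1 by a double bond to C6, and C6 back to C4. C4 carries one hydrogen and a furan ring, attached through a ring carbon that is not bonded to the furan oxygen. C4 and S2 are the two stereocentres as drawn. The product side has two molecules. Sulfur dioxide holds S2 with O9 and the other oxygen, and O9-S2 rises to a double bond. The second product is an open-chain diene that carries the furan ring on C4 and ends in the methylene carbon C5. C4-C6 rises to a double bond, C1-C5 rises to a double bond, and C6-C1 drops to a single bond. Across C4-C6, the furan ring and C1 stand cis.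

The two levels differ in how the energy is computed, not in the structures: the geometries are those of B3LYP-D3(BJ)/def2-SVP; the comparison is of electronic energies in the gas phase; each reaction energy is taken between the separate, relaxed molecules of the two sides. From M06-2X/def2-TZVP to ωB97M-V/def2-TZVP this step's reaction energy goes from 9.7 kcal/mol to 7.9 kcal/mol: a shift of -1.8 kcal/mol. Among the 326 steps counted for this class, the median shift is -2.0 kcal/mol, with eight of ten between -2.5 kcal/mol and -1.1 kcal/mol; among those counted, this step lies inside that span. On a further step of the class, the reaction energy at ωB97M-V/def2-TZVP is estimated as the one at M06-2X/def2-TZVP less 2.0 kcal/mol, give or take 0.9 kcal/mol, as far as that span reaches from the median; it is the shift's spread that the margin measures: how near either level comes to the true value is another matter. For this step the rule yields 9.7 kcal/mol less 2.0 kcal/mol, that is 7.7 kcal/mol, where ωB97M-V/def2-TZVP gives 7.9 kcal/mol, 0.2 kcal/mol away, inside the margin.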